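The forecaster thought first of a hydrogen that must cross a small ring. The starting ketone is `CC(=O)CCO`, with labels `O=[C:8]([CH3:6])[CH2:4]CO`. C8 is the carbonyl carbon. It carries the methyl carbon C6 on one side and C4 on the other, and C4 bears H4 and the hydroxymethyl group. The products as drawn are methane, `[CH4:6]`, and the cumulated fragment `O=[C:8]=[CH:4]CO`. To get there, C4-H4 breaks, C6-C8 breaks and C6-H4 forms. The reacting atoms C4, H4, C6 and C8 make up a ring of four atoms at the transition state.

What would such a ring cost? The forecaster reasoned that a transfer through four centres should be an unfavourable way to move a hydrogen. It reasoned that the hydrogen would have to pass between two carbons kept close by the carbonyl carbon. The forecaster judged the carbon-carbon bond to the carbonyl group to be a strong one, and it thought that the new double bond would appear only as the methyl group leaves. The forecaster assumed that the methyl carbon would accept a hydrogen poorly. The hydroxymethyl group was expected to take no part in the bonding changes. From all this the forecaster concluded that the barrier should be very high.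

Where would the hydrogen sit at the top? The forecaster pictured it roughly midway between its two carbons, and it expected the hydrogen to lean toward the product side. Both bonds to H4 were expected to be stretched, with the new one still long. The forecaster reasoned that the products should lie above the ketone, so it expected a late transition state.

Now the calculation, and the question of height comes up at once. For what follows, energies are given in electronic energy at B3LYP-D3(BJ)/def2-SVP in the gas phase, unless something else is named, and a barrier is counted from the minimum at the reactant end of the path. The optimised saddle point stands at a barrier in electronic energy above the minimum at the reactant end of the path at B3LYP-D3(BJ)/def2-SVP in the gas phase that comes to 89.9 kcal/mol. On this height, the blind forecast of 85.0 kcal/mol for the barrier in electronic energy above the minimum at the reactant end of the path at B3LYP-D3(BJ)/def2-SVP in the gas phase was 4.9 kcal/mol too low.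

How long is the new bond to the methyl carbon? The product methane has C6-H4 at 1.10 Å at the product end of the path, which is where this bond ends. The saddle point shows C6-H4 at 1.46 Å at the transition state. The forecast of 1.45 Å for C6-H4 was 0.01 Å too short, which counts as a hit.

And the bond that gives the hydrogen up? In the ketone the calculation finds C4-H4 at 1.10 Å at the reactant end of the path. The four-atom ring at the top has C4-H4 at 1.74 Å at the transition state. For this distance, the forecast of 1.40 Å for C4-H4 was 0.34 Å too short.

The third side of the ring is the bond from the methyl carbon to the carbonyl carbon. It begins with C6-C8 at 1.51 Å at the reactant end of the path, and the computed geometry at the top holds C6-C8 at 1.79 Å at the transition state.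

How far has each bond come in its bonding? A word on the quantities: charges are IAO charges and bond orders are Wiberg bond orders in the IAO basis. Among the bonds to the hydrogen, C4-H4 has made 79% of its change in bond order at the transition state, and C6-H4 has made 27% of its change in bond order. For the carbon-carbon bond, C6-C8 has made 43% of its change in bond order. The bond between the carbonyl carbon and C4 shows a bond order of 1.37 for C8-C4. Over the whole ring, on average the three forming and breaking bonds stand at 50% of their change in bond order.

What remains is the place of the saddle point along the path: the blind forecast that the transition state would be late does not hold: the transition state is central.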